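`C[C:6]1=[C:2](c2cccnc2)[CH2:7][S:9](=O)(=O)[CH2:4]1>>C[C:6]([C:2](c1cccnc1)=[CH2:7])=[CH2:4].O=[S:9]=O`

`C[C:6]1=[C:2](F)[CH2:7][S:9](=O)(=O)[CH2:4]1>>C[C:6]([C:2](F)=[CH2:7])=[CH2:4].O=[S:9]=O`

The pair shown is made of two reactions of a single class: from left to right as drawn, a cheletropic loss of sulfur dioxide from a 3-sulfolene to a diene each time.

The single change between the two structures is the group on C2: a 3-pyridyl group in the 3-pyridyl member, a fluorine atom in the fluoro member. Each left-hand side is one molecule, a five-membered ring of four carbon atoms and one sulfur atom, with one double bond in the ring and two oxygen atoms on the sulfur. Each right-hand side is two molecules: an open-chain diene and sulfur dioxide. For both members, C7-S9 and C4-S9 are lost, and S9 with its two oxygen atoms is the sulfur dioxide of the right-hand side. C7-C2 rises to a double bond, C6-C4 rises to a double bond, and C2-C6 drops to a single bond. The diene is a chain of C4, C6, C2 and C7, with C4 and C7 as its two methylene ends. On each side the changed group is bonded directly to C2, an atom at which C7-C2 and C2-C6 both change. On the left-hand side, C7 alone stands between C2 and S9. In the 3-pyridyl member the ring nitrogen lies further off, one ring carbon away from the carbon bonded to C2.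

Two reaction energies within 1.0 kcal/mol of each other are too close to call; otherwise the more negative one is named as the lower; gas phase and electronic energy are common to the four reaction energies; both reaction energies are defined alike: the difference between the separate, relaxed molecules of the two sides, with the left-hand side subtracted; the four numbers rest on the structures optimised at B3LYP-D3(BJ)/def2-SVP. For the reaction energy at B3LYP-D3(BJ)/def2-SVP the calculation returns 10.2 kcal/mol for the 3-pyridyl member and 5.1 kcal/mol for the fluoro member: a difference of 5.1 kcal/mol, and the fluoro member lies lower. The reaction energies at ωB97M-V/def2-TZVP are 19.4 kcal/mol (the 3-pyridyl member) and 15.1 kcal/mol (the fluoro member); the two differ by 4.3 kcal/mol, with the fluoro member the lower. The fluoro member's reaction energy less the 3-pyridyl member's equals the energy of an exchange on paper, in which the fluoro member's reaction runs forwards and the 3-pyridyl member's backwards. As the level changes, the 3-pyridyl member's reaction energy shifts by +9.2 kcal/mol, the fluoro member's by +10.0 kcal/mol; the difference between the two changes by 0.8 kcal/mol, from -5.1 kcal/mol to -4.3 kcal/mol. Within the class (397 counted pairs from 293 reactions), this change of level shifts a reaction energy by 9.1 kcal/mol and the difference within a pair by 0.7 kcal/mol, median sizes; in eight pairs out of ten the difference changes by at most 1.5 kcal/mol; for the 300 pairs that can be ranked at B3LYP-D3(BJ)/def2-SVP, the ranking at ωB97M-V/def2-TZVP is the same in 269, reversed in none and too close to call in 31; that count includes this pair. Given a further pair from this class, estimate the difference at ωB97M-V/def2-TZVP by the one at B3LYP-D3(BJ)/def2-SVP; eight times out of ten the two lie within 1.5 kcal/mol; in 269 of the 300 ranked pairs the lower member stays the same; one reaction energy alone shifts by 9.1 kcal/mol in the median, at least double the 0.7 kcal/mol of a difference; agreement between the two settings is counted; the accuracy of either level is a separate matter. Carried over unchanged, this pair's difference would be off by 0.8 kcal/mol, within the 1.5 kcal/mol allowed; the fluoro member stays the lower member, at B3LYP-D3(BJ)/def2-SVP and at ωB97M-V/def2-TZVP.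

How often such an estimate holds was counted on some computed cases of the class; for further cases it may hold less often.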